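The acetyl member is drawn as `[N-:9]=[N+:1]=[O:3].CC(=O)[C:7]1=[CH:5]C(=O)C=CC1=O>>CC(=O)[C@@:7]12C(=O)C=CC(=O)[C@@H:5]1[O:3][N:1]=[N:9]2`, the methoxycarbonyl member as `[N-:9]=[N+:1]=[O:3].COC(=O)[C:7]1=[CH:5]C(=O)C=CC1=O>>COC(=O)[C@@:7]12C(=O)C=CC(=O)[C@@H:5]1[O:3][N:1]=[N:9]2`. One class holds both reactions shown: taken from left to right as drawn, either one is a 1,3-dipolar cycloaddition of nitrous oxide to an alkene.

The acetyl member carries an acetyl group on C7 where the methoxycarbonyl member carries a methoxycarbonyl group, and that group is the single change between the two reactions. On the left-hand side of each reaction stand two separate molecules. One is nitrous oxide, a chain of the three atoms N9, N1 and O3 with N1 in the middle, drawn with a negative charge on N9 and a positive charge on N1. The other is a six-membered carbon ring with two ring carbonyl groups and a C5-C7 double bond; C5 bears a hydrogen and C7 bears the varied group. On the right-hand side of each reaction stands one molecule, drawn without formal charges. It has two new bonds, O3-C5 and N9-C7, which close a five-membered ring of C7, C5, O3, N1 and N9 that shares the C5-C7 bond with the six-membered ring. C5-C7 drops to a single bond, and O3-N1 drops to a single bond. No connection between two atoms is gone. On both sides the varied group stands directly on C7, an atom whose bonds change, and next to C5. On the left-hand side C7 is a ring atom of the double bond; on the right-hand side it has four single bonds, to C5, to N9, to a ring carbonyl carbon and to the varied group.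

What is compared throughout is the electronic reaction energy in the gas phase; the structures of reactants and products were optimised once, at B3LYP-D3(BJ)/def2-SVP, and both levels use them; which member has the lower, that is the more negative, reaction energy is said only for differences above 1.0 kcal/mol; either member's reaction energy is a difference between the separate, relaxed molecules of the two sides: right-hand side less left-hand side. At M06-2X/def2-TZVP the acetyl member shows a reaction energy of 1.2 kcal/mol, the methoxycarbonyl member one of 2.7 kcal/mol; the acetyl member's reaction energy is the lower of the two, by 1.5 kcal/mol. Taken at ωB97M-V/def2-TZVP, the reaction energy is -1.9 kcal/mol in the acetyl member's case and -0.5 kcal/mol in the methoxycarbonyl member's; the difference comes to 1.4 kcal/mol, and the lower value belongs to the acetyl member. On paper, the methoxycarbonyl member's reaction forwards and the acetyl member's backwards add up to an exchange, whose energy is the methoxycarbonyl member's reaction energy less the acetyl member's. The shifts from M06-2X/def2-TZVP to ωB97M-V/def2-TZVP are -3.1 kcal/mol (the acetyl member) and -3.2 kcal/mol (the methoxycarbonyl member); with its sign, the difference is +1.5 kcal/mol before and +1.4 kcal/mol after the change, 0.1 kcal/mol apart. For 245 counted pairs from 216 reactions of the class, a pair's difference changes by a median of 0.2 kcal/mol, against 2.2 kcal/mol for a reaction energy alone, both as sizes; in eight pairs out of ten the change is 0.5 kcal/mol or less; 173 pairs can be ranked at M06-2X/def2-TZVP, and at ωB97M-V/def2-TZVP the ranking is unchanged in 167, reversed in none and lost, as too close, in 6; this pair is one of the pairs counted for the class. Looking ahead to the next pair of this class, take the difference as it stands at M06-2X/def2-TZVP and use that value at ωB97M-V/def2-TZVP: eight pairs out of ten stay within 0.5 kcal/mol; of the 173 ranked pairs the ranking survives in 167; a difference changes by 0.2 kcal/mol in the median, a reaction energy on its own shifts by 2.2 kcal/mol: at least twice as much; the accuracy of either level is not what these counts test. The rule, applied to this pair, misses by 0.1 kcal/mol, within the 0.5 kcal/mol allowed; at M06-2X/def2-TZVP as at ωB97M-V/def2-TZVP, the lower reaction energy belongs to the acetyl member.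

How often such an estimate holds was counted on some computed cases of the class; for further cases it may hold less often.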